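The reactant side holds two molecules, a butadiene with a bromine on an inner carbon and an aldehyde with an isopropyl group on its carbonyl carbon: `Br[C:5]([CH:4]=[CH2:7])=[CH2:9].CC(C)[CH:6]=[O:2]>>CC(C)[C@H:6]1[CH2:7][CH:4]=[C:5](Br)[CH2:9][O:2]1`. Partner A is `[CH2:7]=[CH:4][C:5](=[CH2:9])Br`, which bears C4, C5, C7 and C9, and partner B is `CC(C)[CH:6]=[O:2]`, which bears O2 and C6. In the product the bonds C7-C6 and C9-O2 are new, and they close a six-membered ring that contains the oxygen. The reactant end of the path is one complex in which the two partners lie side by side.

The IAO charges on the labelled atoms, at B3LYP-D3(BJ)/def2-SVP, in e, each at the reactant end of the path, at the transition state and at the product end: C7 -0.27, -0.29, -0.25; C4 -0.14, -0.09, -0.15; C5 -0.04, -0.08, -0.08; C9 -0.29, -0.13, -0.04; C6 0.28, 0.16, 0.11; O2 -0.39, -0.44, -0.40. C6 is the carbonyl carbon of partner B, joined to the isopropyl group and to O2, and among the labelled atoms C6 has become more negative by 0.12 e on the way to the transition state, more than any other. C9 is the methylene end of partner A next to C5, the carbon that bears the bromine; on the way to the transition state C9 has become more positive by 0.16 e: the largest such shift among the labelled atoms. For the bromodiene counted with all its atoms, the calculation finds that partner A as a whole bears a net charge of +0.17 e at the transition state: it has given up that much negative charge to the other partner.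

Again reactant end, transition state, product end of the path: the Wiberg orders (IAO basis, at B3LYP-D3(BJ)/def2-SVP) of the bonds that change: C7-C6 0.00, 0.45, 0.99; C9-O2 0.01, 0.38, 0.97; C4-C5 1.08, 1.40, 1.88; C7-C4 1.90, 1.43, 1.02; C5-C9 1.88, 1.45, 1.01; C6-O2 1.91, 1.44, 0.94. In the mode that belongs to the single imaginary frequency of 558i cm-1 at the transition state, C7-C6 has the largest share of the stretching of the two forming bonds: 59%. Reactant end of the path, transition state, product end: in that order, the sum of the Wiberg orders of the changing bonds that end at one atom: C6 (C7-C6 and C6-O2): 1.91, 1.89, 1.93, all three within 0.10 of each other; C9 (C9-O2 and C5-C9): 1.89, 1.83, 1.98, the transition state's neither the lowest nor the highest of the three by as much as 0.10. The six reacting atoms form a ring at the exo transition state, and the climb to it from the bromodiene and the aldehyde comes out as a 28.7 kcal/mol barrier in electronic energy above the separated molecules at ωB97M-V/def2-TZVP//B3LYP-D3(BJ)/def2-SVP in the gas phase.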